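Which bonds change, and between which labelled atoms, in the step `C[Si](C)(C)[C:4]1=[CH:7][C@H:9](C)[C:6](=[O:2])[CH2:1]1>>C[Si](C)(C)[C:4](/[CH:7]=[CH:9]/C)=[CH2:1].[C-:6]#[O+:2]`? As drawn, from left to right, this step is a cheletropic loss of carbon monoxide from a cyclic ketone to a diene. A trimethylsilyl group sits on C4 and a methyl group on C9, and C9 also bears one hydrogen and is a stereocentre. C4 and C7 are joined by the carbon-carbon double bond of the ring, and C7 bears one hydrogen. C1 is a methylene group between C4 and the carbonyl carbon C6. The reactant `C[C@H:9]1[CH:7]=[C:4]([Si](C)(C)C)[CH2:1][C:6]1=[O:2]` is a five-membered ring of C1, C4, C7, C9 and C6, with O2 on C6 as the ketone oxygen. C6 has two ring neighbours: the methylene carbon C1 on one side and the methyl-bearing C9 on the other.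

The answer starts at C6. Two bonds break, C9-C6 and C1-C6, and these are the two ring bonds of the carbonyl carbon. Their loss opens the ring and sets C6 and O2 free as carbon monoxide, `[C-:6]#[O+:2]`, in which C6-O2 rises to a triple bond. The other three changes are changes of order along the chain of C1, C4, C7 and C9. C9-C7 rises to a double bond, C4-C1 rises to a double bond, and C7-C4 drops to a single bond. The remaining chain, `[CH2:1]=[C:4](/[CH:7]=[CH:9]/C)[Si](C)(C)C`, is an open diene with a methylene end at C1. The trimethylsilyl group stays on C4, and the new C7-C9 double bond is drawn trans, with C9 no longer a stereocentre.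

Barriers from the reactant at its lowest located minimum, in electronic energy, in the gas phase, on geometries optimised at B3LYP-D3(BJ)/def2-SVP. 51.4 kcal/mol at B3LYP-D3(BJ)/def2-SVP, 54.5 kcal/mol at ωB97M-V/def2-TZVP: this step's barrier moves by +3.1 kcal/mol between the two. Of its class 378 steps are computed alike: for them that move has a median of +2.5 kcal/mol, and eight of ten lie between +1.2 kcal/mol and +3.4 kcal/mol: this step lies inside that span. The barrier at B3LYP-D3(BJ)/def2-SVP with the class's median added came within 1.3 kcal/mol of the barrier at ωB97M-V/def2-TZVP in eight of ten or more of these steps: allow for as much on a next step of the class. On this step itself 51.4 kcal/mol with the median added gives 53.9 kcal/mol, 0.6 kcal/mol from the 54.5 kcal/mol at ωB97M-V/def2-TZVP: within that allowance.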